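Which bonds have to be made and broken, named atom by atom, in `C[N-:9][N+:7]#[C:8]C(F)(F)F.C[C:1]#[CH:5]>>C[n:9]1[n:7][c:8](C(F)(F)F)[c:1](C)[cH:5]1`?

As drawn, from left to right, this step is a 1,3-dipolar cycloaddition of a nitrile imine to an alkyne.

Two bonds have to be made: C8-C1 and N9-C5. Nothing is cut outright. The atoms joined at the start stay joined at the end: C8 to N7, N7 to N9, and C1 to C5. The bonds C8-N7 and C1-C5 are drawn as triple bonds in the reactants, and in the product each of them is a bond of a ring.

What does the nitrile imine bring? In `C[N-:9][N+:7]#[C:8]C(F)(F)F` three atoms form a chain, C8, N7 and N9. The middle atom, N7, carries the formal positive charge, with a triple bond to C8 and a single bond to N9. N9 carries the formal negative charge and a methyl group. C8 carries a trifluoromethyl group.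

What does the alkyne bring? In `[CH:5]#[C:1]C`, which is propyne, C1 and C5 share the triple bond. C1 bears a methyl group and C5 bears a hydrogen, so the alkyne is terminal.

Which end meets which? C8, the carbon with the trifluoromethyl group, meets C1, the alkyne carbon with the methyl group. N9, the nitrogen with the methyl group, meets C5, the alkyne carbon with the hydrogen. At the saddle point the reacting atoms C8, N7, N9, C5 and C1 form a ring of five atoms.

What is new in `C[c:1]1[cH:5][n:9](C)[n:7][c:8]1C(F)(F)F`? It is a neutral five-membered ring with two adjacent nitrogens, closed by C8-C1 and N9-C5. The trifluoromethyl carbon and the methyl-bearing carbon are now neighbours, and C5 sits next to the methylated nitrogen.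

Counted from the separated molecules; in this class two molecules meet at the saddle point; all at B3LYP-D3(BJ)/def2-SVP in the gas phase, the geometries and harmonic frequencies too.

Zero-point energy is what a molecule's vibrations keep at absolute zero; a barrier takes in its change from starting point to saddle point.

The barrier goes from 5.0 kcal/mol in electronic energy to 5.9 kcal/mol with zero-point energy: by +0.9 kcal/mol.

In the 108 reactions counted for this class the median correction is +0.8 kcal/mol, four in five from +0.5 kcal/mol to +1.1 kcal/mol.

What to try on a further reaction of the class: add 0.8 kcal/mol, allow a margin of 0.3 kcal/mol; at least four cases in five stayed inside that.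

For this reaction the sum is 5.8 kcal/mol, the computed barrier 5.9 kcal/mol: a gap of 0.1 kcal/mol, inside the margin.

How often such an estimate holds was counted on some computed cases of the class; for further cases it may hold less often.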